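`O=c1o[cH:5][cH:4][cH:3][cH:7]1.C/[CH:6]=[CH:8]/C=O>>C[C@H:6]1[C@H:5]2OC(=O)[C@H:7]([CH:3]=[CH:4]2)[C@@H:8]1C=O`

`O=c1o[cH:5][cH:4][cH:3][cH:7]1.C/[CH:8]=[CH:6]/C>>C[C@@H:8]1[C@H:7]2C(=O)O[C@H:5]([CH:4]=[CH:3]2)[C@H:6]1C`

The two reactions drawn here belong to one class: read from left to right, each is a Diels-Alder reaction of a 2-pyrone with an alkene.

Same in the formyl member and the methyl member: the pyrone. It is a six-membered ring with one ring oxygen and a carbonyl carbon next to it, and its four remaining carbons carry the diene. Reading round from the ring oxygen, those are C5, C4, C3 and C7, with C7 bonded to the carbonyl carbon. The partner in each is an alkene, C6 double-bonded to C8, with a methyl group on C6. The same two bonds form in both: C7-C8 and C5-C6. No link between two atoms breaks. C7-C3, C4-C5 and C8-C6 each drop to a single bond, and C3-C4 rises to a double bond.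

Now the change. The formyl member has a formyl group on C8; the methyl member has a methyl group there. That group sits directly on C8, an atom that gains a bond, C7-C8. Each product is a bridged bicycle with C5 and C7 as bridgeheads. Three two-atom bridges join them: C3 and C4, C6 and C8, and the ring oxygen with the carbonyl carbon. The varied group stays on C8.

The zero of both barriers is the separated molecules; the kind of energy and the medium stay the same throughout: electronic energy, in the gas phase; one set of geometries, from B3LYP-D3(BJ)/def2-SVP, serves both levels; a gap is called only where it is larger than 1.0 kcal/mol.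

At B3LYP-D3(BJ)/def2-SVP, the formyl member has a barrier of 14.5 kcal/mol and the methyl member one of 17.9 kcal/mol; the formyl member's is the lower by 3.4 kcal/mol.

At B3LYP-D3(BJ)/def2-TZVP one finds a barrier of 19.3 kcal/mol for the formyl member and of 21.7 kcal/mol for the methyl member; the gap is 2.4 kcal/mol, and the lower barrier is the formyl member's.

From B3LYP-D3(BJ)/def2-SVP to B3LYP-D3(BJ)/def2-TZVP the formyl member's barrier moves by +4.8 kcal/mol and the methyl member's by +3.8 kcal/mol; the gap between the two, counted as the methyl member's barrier less the formyl member's, changes from +3.4 kcal/mol to +2.4 kcal/mol, by 1.0 kcal/mol.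

Among 178 counted pairs that 125 reactions of the class form, the median size of a barrier's move is 4.0 kcal/mol, that of a gap's move 0.4 kcal/mol; 0.9 kcal/mol or less holds for eight of ten gaps; the order that is called at B3LYP-D3(BJ)/def2-SVP, in 128 pairs, stands at B3LYP-D3(BJ)/def2-TZVP in 116, is turned round in 1 and is too close to call in 11; this pair is one of those counted.

When a further pair of the class is taken up, the gap at B3LYP-D3(BJ)/def2-TZVP is usually found within 0.9 kcal/mol of the gap at B3LYP-D3(BJ)/def2-SVP; a single barrier is another matter: its median move, 4.0 kcal/mol, is at least twice the gap's, 0.4 kcal/mol; these numbers leave aside how near either level comes to the truth.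

With 1.0 kcal/mol, the move of this pair's gap lies beyond the 0.9 kcal/mol that eight of ten keep; the pair's order holds: the formyl member has the lower barrier at B3LYP-D3(BJ)/def2-SVP and at B3LYP-D3(BJ)/def2-TZVP.

How often such an estimate holds was counted on some computed cases of the class; for further cases it may hold less often.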